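`C[CH2:2][CH2:4][O:9][C:7](N)=[O:3]`

Two bonds have to break, C2-H2 and C4-O9, and one new bond, O3-H2, forms. The starting molecule is `C[CH2:2][CH2:4][O:9][C:7](N)=[O:3]`, a propyl chain joined through O9 to the carbonyl carbon C7, which also bears an amino group and the doubly bonded O3. H2 stands on C2, the carbon next to the methylene carbon C4 that holds O9. When H2 passes to O3 and C4 separates from O9, the carbon chain is released as `C[CH:2]=[CH2:4]`, in which C2-C4 rises to a double bond. The remaining fragment is `N[C:7]([OH:3])=[O:9]`. In it the two oxygen atoms have exchanged their roles as drawn: O9-C7 rises to a double bond, and C7-O3 drops to a single bond, with O3 now carrying the former H2. Following the atoms round from C2 through H2, O3, C7, O9 and C4 back to C2 gives the set of reacting atoms, and at the saddle point these atoms form a ring of six. All the bond changes belong to one reaction step.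

The saddle point and the minima on both sides of it were optimised at B3LYP-D3(BJ)/def2-SVP in the gas phase, and every other level of theory enters as a single point on those geometries. How high is the barrier of this step at the level of the geometries? What do the other two levels give for it, and what does each give for the energy of the reaction? A convention comes before the energies: unless something else is named, an energy here is an electronic energy at B3LYP-D3(BJ)/def2-SVP in the gas phase, and a barrier is counted from the minimum at the reactant end of the path. For the climb to the saddle point the calculation finds a barrier in electronic energy above the minimum at the reactant end of the path at B3LYP-D3(BJ)/def2-SVP in the gas phase that comes to 47.6 kcal/mol. The two ends of the path are separated by a reaction energy of 11.5 kcal/mol in electronic energy between the minima at the two ends of the path at B3LYP-D3(BJ)/def2-SVP in the gas phase. The next level to be taken is M06-2X/def2-TZVP, where the same step has a barrier in electronic energy above the minimum at the reactant end of the path at M06-2X/def2-TZVP//B3LYP-D3(BJ)/def2-SVP in the gas phase that comes to 53.4 kcal/mol. As for the difference, set against B3LYP-D3(BJ)/def2-SVP, M06-2X/def2-TZVP//B3LYP-D3(BJ)/def2-SVP raises the barrier, counted from the minimum at the reactant end of the path, by 5.8 kcal/mol, both in electronic energy in the gas phase. The computed balance of the step is then a reaction energy of 11.3 kcal/mol in electronic energy between the minima at the two ends of the path at M06-2X/def2-TZVP//B3LYP-D3(BJ)/def2-SVP in the gas phase. The remaining level is ωB97M-V/def2-TZVP, and here the saddle point stands at a barrier in electronic energy above the minimum at the reactant end of the path at ωB97M-V/def2-TZVP//B3LYP-D3(BJ)/def2-SVP in the gas phase that comes to 51.1 kcal/mol. For the products this calculation yields a reaction energy of 10.9 kcal/mol in electronic energy between the minima at the two ends of the path at ωB97M-V/def2-TZVP//B3LYP-D3(BJ)/def2-SVP in the gas phase. In the comparison of barriers, set against B3LYP-D3(BJ)/def2-SVP, ωB97M-V/def2-TZVP//B3LYP-D3(BJ)/def2-SVP raises the barrier, counted from the minimum at the reactant end of the path, by 3.4 kcal/mol, both in electronic energy in the gas phase.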